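Two bonds matter in `c1c(c(-c2ccc(cc2)[C@@H]2CC=C(C(O)=O)c3n2c(CCCC)n[c:9]3[Cl:6])ccc1)-c1nnn[nH]1.[NH:3]1CCCC1>>n1[c:9]([NH+:3]2CCCC2)c2C(C(=O)O)=CC[C@@H](c3ccc(cc3)-c3c(-c4[nH]nnn4)cccc3)n2c1CCCC.[Cl-:6]`: C9-N3 forms and C9-Cl6 breaks. The drawing shows an attack by a neutral amine at a heteroaryl carbon that carries chlorine.

Reading the drawing: C9 is a carbon of the five-membered ring that holds two nitrogens, and in the substrate it bears Cl6. N3 is the ring nitrogen of the pyrrolidine and carries one hydrogen. The substrate also has a butyl chain, a carboxylic acid group and a tetrazole ring, and none of their atoms carries a label here. In the product N3 is bonded to C9, keeps its hydrogen and bears a formal positive charge, and Cl6 stands apart as chloride with a formal negative charge. Two neutral molecules give two charged species.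

So what is the barrier of this step? How high is the saddle point, which kind of energy do I quote, and what do I count from? Note to self: keep each number tied to its kind and its zero.

The convention for these notes: the measure is gas-phase electronic energy, from the separated molecules, unless noted. The origin of energies and geometries is a neural network potential, OrbMol v2.

Bare electronic energy comes first: the step has a barrier that comes to 20.9 kcal/mol above the separate molecules, in electronic energy. Next on the ladder of kinds is free energy, with low modes after Grimme. That treatment counts each vibration as something between an oscillator on a spring and a free rotor, and the softer the vibration, the closer to the rotor. On the scale of free energy (1 atm, 298 K, Grimme's treatment of low modes), the barrier from the separated molecules lies 14.7 kcal/mol higher than in electronic energy. The free-energy figure for the step is a barrier that comes to 35.6 kcal/mol above the separated molecules, in free energy. The path was traced from a single starting conformer.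

Now the zero. With two partners there are two candidates: the separate molecules, used for everything so far, or the two partners lying together as one pair. How far apart are these two zeros? From the complex of both partners the electronic barrier is 10.4 kcal/mol higher than from the separate molecules. The electronic figure on the second zero is a barrier that comes to 31.3 kcal/mol above the complex of both partners, in electronic energy. Its free-energy counterpart is a barrier that comes to 32.2 kcal/mol above the partners' complex, in free energy.

Where does the step go? This step has a reaction energy that comes to -17.7 kcal/mol from the first minimum to the last, where the products lie together as an ion pair (from the complex, not from the isolated molecules), in electronic energy. The potential imitates ωB97M-V with def2-TZVPD. A fit to DFT on similar steps lowered the energy of the saddle point by three tenths of a kcal/mol.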